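Exam question: for the reaction `COC/[CH:1]=[S+:3]/[O-:2].COC(=O)C[C:7]#[CH:5]>>COC[C@H:1]1[S:3][O:2][CH:5]=[C:7]1CC(=O)OC`, which bonds change, where on the path does the transition state lie, and how high is the barrier?

At the reactant end of the path every bond stands as drawn. One reactant is `COC/[CH:1]=[S+:3]/[O-:2]`. Its carbon C1 carries one hydrogen and a methoxymethyl group and is joined by a double bond to the sulfur S3, which has a formal positive charge. S3 also holds the oxygen O2, which has a formal negative charge, so C1, S3 and O2 form a chain of three atoms. The other reactant is `COC(=O)C[C:7]#[CH:5]`. Its triple bond joins C7 to the terminal carbon C5, which carries one hydrogen, and C7 carries a methylene group that leads to the methyl ester group. The step drawn here, read from left to right, is a 1,3-dipolar cycloaddition of a sulfine (a thiocarbonyl oxide) to an alkyne.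

The drawn product is `COC[C@H:1]1[S:3][O:2][CH:5]=[C:7]1CC(=O)OC`. It holds a five-membered ring. Two bonds form: C1-C7 joins the carbon end of the chain to C7, and O2-C5 joins the oxygen end of the chain to C5. C1-S3 drops to a single bond, and the formal charges on S3 and O2 are gone. In the ring, C5 and C7 are linked by a double bond.

What follows is electronic energy at B3LYP-D3(BJ)/def2-SVP in the gas phase, with each barrier counted from the complex of the two partners, wherever nothing else is named. The bond orders are of Wiberg's kind, in the IAO basis.

Where on the path does the transition state lie? The transition state comes at 38% of the stretch of the path in which the bonds change. The atoms to watch at this saddle point are C1, C7, O2 and C5: at 38% of the stretch of the path in which the bonds change, the electronic energy at B3LYP-D3(BJ)/def2-SVP in the gas phase is 20.1 kcal/mol above the complex of the two partners, with C1-C7 at 2.26 Å (bond order 0.33), O2-C5 at 2.10 Å (0.33). The climb to this saddle point comes out as a barrier of 20.1 kcal/mol at B3LYP-D3(BJ)/def2-SVP in the gas phase, in electronic energy, above the complex of the two partners. The same saddle point carries a barrier of 27.7 kcal/mol at ωB97M-V/def2-TZVP//B3LYP-D3(BJ)/def2-SVP in the gas phase, in electronic energy, above the complex of the two partners.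

How far have the two forming bonds come at this saddle point? At the transition state the two forming bonds stand, on average, at 31% of their change in bond order; under 40% counts as early and over 60% as late, so it is early; the per cent of the stretch measures something else, the place on the way. Does one of C1-C7 and O2-C5 stand ahead of the other there? C1-C7 and O2-C5 are about equally far along at the transition state. Along the path as a whole, do these two bonds change together or one after the other? Along the path C1-C7 and O2-C5 change together. The path has a single stage. Where does each of them reach the middle of its change? C1-C7 reaches half of its change at 49% of the stretch of the path in which the bonds change, and O2-C5 reaches half of its change at 54% of that stretch.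

Then look at the atoms C1, C7, O2 and C5 once more: at 97% of the stretch of the path in which the bonds change, the electronic energy at B3LYP-D3(BJ)/def2-SVP in the gas phase is 40.0 kcal/mol below the complex of the two partners, with C1-C7 at 1.63 Å (bond order 0.95), O2-C5 at 1.44 Å (1.01). From the point at 97% of that stretch the energy has 17.4 kcal/mol yet to fall to the minimum at the product end of the path. The step carries a -57.4 kcal/mol reaction energy at B3LYP-D3(BJ)/def2-SVP in the gas phase, in electronic energy, between the minima at the two ends of the path. Oxidised sulfur needs a larger basis than def2-SVP. On the same geometries the more reliable ωB97M-V/def2-TZVP gives this step a reaction energy of -47.8 kcal/mol.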